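Two bonds define the step `c1ccc(O[C:5](=[CH2:9])[CH2:2][N:4]=[N+:1]=[N-:3])cc1>>c1ccc(O[C:5]([CH2:9][N:3]=[N+:1]=[N-:4])=[CH2:2])cc1`: N3-C9 has to form and N4-C2 has to break. In the reactant, C5 carries the phenoxy oxygen, the methylene carbon C2 carries the azide through N4, and C9 is the methylene end of the alkene. N1 stands in the middle of the azide, between N3 and N4. In the same step C2-C5 rises to a double bond and C5-C9 drops to a single bond, while N3 becomes the attached nitrogen and N4 the terminal one. The step drawn here, read from left to right, is a [3,3]-sigmatropic shift of an allylic azide (Winstein rearrangement). The molecules on the two sides of this step are the same, though atoms have changed places: the step is degenerate.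

This step passes through one saddle point, yet its barrier can be quoted as several numbers. What does each kind of energy make of it, and from which minimum does the count begin? A convention comes before any number: what follows is electronic energy at ωB97M-V/def2-TZVP on geometries from B3LYP-D3(BJ)/def2-SVP in the gas phase, with each barrier counted from the reactant at its lowest located minimum, wherever nothing else is named. On that footing the saddle point stands at a 29.8 kcal/mol barrier in electronic energy above the reactant at its lowest located minimum at ωB97M-V/def2-TZVP//B3LYP-D3(BJ)/def2-SVP in the gas phase.

The next kind of energy brings in the vibrations at their lowest level, and the climb comes to a 28.6 kcal/mol barrier in electronic energy with zero-point energy above the reactant at its lowest located minimum at ωB97M-V/def2-TZVP//B3LYP-D3(BJ)/def2-SVP in the gas phase. Thermal terms then give a 28.1 kcal/mol barrier in enthalpy above the reactant at its lowest located minimum at ωB97M-V/def2-TZVP//B3LYP-D3(BJ)/def2-SVP in the gas phase. The step of the harmonic treatment to free energy yields a 30.2 kcal/mol barrier in free energy (harmonic, 1 atm) above the reactant at its lowest located minimum at ωB97M-V/def2-TZVP//B3LYP-D3(BJ)/def2-SVP in the gas phase.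

The treatment of low modes after Grimme gives each vibration an entropy between that of a harmonic oscillator and that of a free rotor, the softer the vibration, the closer to the rotor, while zero-point energy and enthalpy stay harmonic. Applied to this saddle point, that treatment gives a 29.4 kcal/mol barrier in free energy (low modes after Grimme, 1 atm) above the reactant at its lowest located minimum at ωB97M-V/def2-TZVP//B3LYP-D3(BJ)/def2-SVP in the gas phase.

What happens when the standard state changes? The harmonic treatment now gives a 30.2 kcal/mol barrier in free energy (harmonic, 1 M) above the reactant at its lowest located minimum at ωB97M-V/def2-TZVP//B3LYP-D3(BJ)/def2-SVP in the gas phase. The treatment after Grimme gives a 29.4 kcal/mol barrier in free energy (low modes after Grimme, 1 M) above the reactant at its lowest located minimum at ωB97M-V/def2-TZVP//B3LYP-D3(BJ)/def2-SVP in the gas phase.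

The starting point is a separate choice. The path has its own minimum at the reactant end, and counting from there gives a 28.3 kcal/mol barrier in electronic energy above the minimum at the reactant end of the path at ωB97M-V/def2-TZVP//B3LYP-D3(BJ)/def2-SVP in the gas phase.

Where does the step lead? The calculation finds a reaction energy that comes to -1.4 kcal/mol in electronic energy between the minima at the two ends of the path at B3LYP-D3(BJ)/def2-SVP in the gas phase. The step ends with a reaction energy that comes to -1.3 kcal/mol in electronic energy between the minima at the two ends of the path at ωB97M-V/def2-TZVP//B3LYP-D3(BJ)/def2-SVP in the gas phase.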